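`c1ccc([C:5](/[CH:2]=[CH:6]\[CH:3]=[CH2:7])=[CH2:8])nc1>>c1ccc([C:5]2=[CH:2][CH:6]=[CH:3][CH2:7][CH2:8]2)nc1`

`OC[C:5](/[CH:2]=[CH:6]\[CH:3]=[CH2:7])=[CH2:8]>>OC[C:5]1=[CH:2][CH:6]=[CH:3][CH2:7][CH2:8]1`

The two reactions shown share their class: either one, taken from left to right as drawn, is a 6 pi electrocyclic ring closure.

The single change between the two structures is the group on C5: the 2-pyridyl member has a pyridine ring there, bonded through the ring carbon next to nitrogen, and the hydroxymethyl member has a carbon bearing a hydroxyl group. What goes in, in both cases, is an open chain of six carbons with three double bonds, running C8, C5, C2, C6, C3, C7, with a methylene end at C7 and another at C8. What comes out is a six-membered carbon ring made of those same atoms, with two double bonds in it. The right-hand side has one new bond: C7-C8 forms and closes the ring. Three drawn double bonds are gone: C5-C8 drops to a single bond, C6-C2 drops to a single bond, and C7-C3 drops to a single bond. Two new double bonds stand in their place: C2-C5 rises to a double bond, and C3-C6 rises to a double bond. The changed group sits directly on C5 on both sides of each reaction, and C5 is one of the atoms whose bonds change. C8, one end of the new bond, is a neighbour of C5.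

Only the level changes; the reaction energies stay electronic and in the gas phase; a reaction energy is, for both members, the difference between the reactant and the product, each at its lowest located minimum, left-hand side subtracted from right-hand side; lower means more negative or less positive, and a lower member is named only where the two differ by more than 1.0 kcal/mol; at neither level is a structure relaxed again: reactants and products stand as optimised at B3LYP-D3(BJ)/def2-SVP.

At M06-2X/def2-TZVP, -22.7 kcal/mol is computed as the reaction energy of the 2-pyridyl member, -21.3 kcal/mol as that of the hydroxymethyl member; the 2-pyridyl member's reaction energy is the lower of the two, by 1.4 kcal/mol.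

Taken at ωB97M-V/def2-TZVP, the reaction energy is -23.8 kcal/mol in the 2-pyridyl member's case and -23.1 kcal/mol in the hydroxymethyl member's; with a difference of 0.7 kcal/mol no lower member is named.

Subtracting the 2-pyridyl member's reaction energy from the hydroxymethyl member's gives the energy of a formal exchange: the hydroxymethyl member's reaction forwards, the 2-pyridyl member's backwards.

On going from M06-2X/def2-TZVP to ωB97M-V/def2-TZVP the reaction energy of the 2-pyridyl member shifts by -1.1 kcal/mol, the one of the hydroxymethyl member by -1.8 kcal/mol; with its sign, the difference is +1.4 kcal/mol before and +0.7 kcal/mol after the change, 0.7 kcal/mol apart.

For this class the count runs over 108 pairs, which draw on 88 reactions: 0.3 kcal/mol is the median size of a difference's change, 1.6 kcal/mol that of a reaction energy's shift; in eight pairs out of ten the change is 0.5 kcal/mol or less; a lower member is named at M06-2X/def2-TZVP in 57 pairs; at ωB97M-V/def2-TZVP that member stays lower in 46, gives way in none, and the call is too close in 11; this pair was itself counted.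

Looking ahead to the next pair of this class, the difference at M06-2X/def2-TZVP serves as the estimate at ωB97M-V/def2-TZVP, to within 0.5 kcal/mol eight times out of ten; of the 57 ranked pairs the ranking survives in 46; for a single reaction energy the median shift is 1.6 kcal/mol, two times the difference's 0.3 kcal/mol or more; the counts compare one setting with the other and give no verdict on either level.

In this pair the difference changes by 0.7 kcal/mol, outside the rule's 0.5 kcal/mol; the 2-pyridyl member lies lower at M06-2X/def2-TZVP, while at ωB97M-V/def2-TZVP no lower member can be named.

How often such an estimate holds was counted on some computed cases of the class; for further cases it may hold less often.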